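`C[C:7]1(C)[CH2:6][N:3](c2ccc(C(F)(F)F)cc2)[C:4]1=O>>C[C:7](C)=[CH2:6].O=[C:4]=[N:3]c1ccc(C(F)(F)F)cc1`

`COc1ccc([N:3]2[CH2:6][C:7](C)(C)[C:4]2=O)cc1>>COc1ccc([N:3]=[C:4]=O)cc1.C[C:7](C)=[CH2:6]`

Read from left to right, both reactions drawn here are of one class: each is a [2+2] cycloreversion of a beta-lactam to an alkene and an isocyanate.

One change separates the two structures: the substituent on the phenyl ring attached to the lactam nitrogen. The 4-(trifluoromethyl)phenyl member carries a trifluoromethyl group there, the 4-methoxyphenyl member a methoxy group, in each case across the phenyl ring from the carbon bonded to nitrogen. Everything else is drawn identically.

Each reactant is a four-membered cyclic amide, its ring made of one nitrogen and three carbons. Going round it: N3 bears the aryl group and is bonded to the carbonyl carbon C4; C4 is bonded to C7, which bears two methyl groups; C7 is bonded to the methylene carbon C6; and C6 closes the ring back to N3.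

Two bonds break in both members: C7-C4 and C6-N3. C7-C6 rises to a double bond, and N3-C4 rises to a double bond. The oxygen stays on C4.

The aryl group sits directly on N3, an atom that loses its bond to C6. The substituent that varies stands across the phenyl ring from N3, and no bond of that ring breaks or forms.

Each reaction gives two molecules. One is the same alkene in both members, with a methylene end at C6 and two methyl groups on C7. The other is an aryl isocyanate, with the aryl group still on N3: 4-(trifluoromethyl)phenyl isocyanate from the 4-(trifluoromethyl)phenyl member, 4-methoxyphenyl isocyanate from the 4-methoxyphenyl member.

Both members' barriers are counted from the reactant at its lowest located minimum; no lower barrier is named where the two lie within 1.0 kcal/mol; each structure is the one optimised in the gas phase, with the solvent model added by a single-point calculation; all barriers here are electronic energies from one level, B3LYP-D3(BJ)/def2-SVP.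

In the gas phase one finds a barrier of 57.3 kcal/mol for the 4-(trifluoromethyl)phenyl member and of 55.3 kcal/mol for the 4-methoxyphenyl member: the 4-methoxyphenyl member has the lower barrier, by 2.0 kcal/mol.

In a conductor-like polarizable continuum model of toluene, the 4-(trifluoromethyl)phenyl member has a barrier of 57.4 kcal/mol and the 4-methoxyphenyl member one of 54.9 kcal/mol; the 4-methoxyphenyl member's is the lower by 2.5 kcal/mol.

The barriers move by +0.1 kcal/mol for the 4-(trifluoromethyl)phenyl member and by -0.4 kcal/mol for the 4-methoxyphenyl member between the gas phase and the conductor-like model of toluene; with its sign, as the 4-methoxyphenyl member's barrier less the 4-(trifluoromethyl)phenyl member's, the gap reads -2.0 kcal/mol and then -2.5 kcal/mol: a move of 0.5 kcal/mol.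

Across 41 counted pairs of 32 reactions in this class, a single barrier moves by a median of 0.4 kcal/mol, the gap of a pair by a median of 0.5 kcal/mol, signs left aside; eight of ten gaps stay within 0.7 kcal/mol; taken over the 12 pairs whose gap is called in the gas phase: the same order in the conductor-like model of toluene in 12, the other order in none, too close to call in none; this pair is one of those counted.

Should a further pair of this class come up, take the gap in the gas phase as the estimate of the gap in the conductor-like model of toluene, usually to within 0.7 kcal/mol; a barrier's own median move, 0.4 kcal/mol, does not exceed a gap's 0.5 kcal/mol; none of these numbers says how accurate the continuum model is.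

This pair's own move of the gap, 0.5 kcal/mol, lies within the 0.7 kcal/mol that covers eight cases of ten; the pair's order holds: the 4-methoxyphenyl member has the lower barrier in the gas phase and in the conductor-like model of toluene.

How often such an estimate holds was counted on some computed cases of the class; for further cases it may hold less often.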